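Student: How high is the barrier when `CNC(=O)OC(C)=O` rearranges to `C=NC(=O)OC(C)O`, and what does the saddle point look like?

Tutor: Let me begin with what a forecaster could see and what stayed hidden. Visible were the two drawn structures, the list of bonds that change, and the level and medium of the calculation. Hidden was every number that the calculation gives.

Here is the labelled reaction: `C[C:9](OC(=O)[NH:3][CH3:6])=[O:7]>>C[CH:9](OC(=O)[N:3]=[CH2:6])[OH:7]`. Reading it off the drawing, two hydrogens change places and the heavy-atom skeleton stays as it is. N3-H3 breaks and C9-H3 forms. C6-H6 breaks and O7-H6 forms. C6-N3 rises to a double bond, and C9-O7 drops to a single bond. The six reacting atoms form a ring at the transition state.

Now the forecast. The forecaster reasoned that the bond from the methyl carbon to its hydrogen is strong and unpolarised. It thought that the nitrogen lone pair, which would help that hydrogen leave, is tied up with the neighbouring carbamate carbonyl. The forecaster judged a carbonyl carbon to be a poor acceptor for a hydrogen, and it reasoned that the acetyl pi bond would have to be given up. It expected the nitrogen to lose its conjugation with the carbamate carbonyl on becoming an imine nitrogen. From all this the forecaster concluded that the barrier should be large. The forecaster inferred that the product would be less stable than the reactant, so the step should be uphill and the transition state should be late. A late transition state, it reasoned, would have N3-H3 well stretched and O7-H6 already short.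

Then the calculation, geometry to begin with. The saddle point shows C9-H3 at 1.41 Å and O7-H6 at 1.15 Å and N3-H3 at 1.20 Å and C6-H6 at 1.52 Å at the transition state. Lengths alone do not tell how much of each bond is there, and for that we need bond orders, with one remark on what they are: the charges are IAO charges and the bond orders are of Wiberg's kind, in the IAO basis, at B3LYP-D3(BJ)/def2-SVP on the data set's geometries. For the two bonds to H6, C6-H6 has made 65% of its change in bond order at the transition state, and O7-H6 has made 64% of its change in bond order. For the two bonds to H3, N3-H3 has made 38% of its change in bond order, and C9-H3 has made 37% of its change in bond order. Over the whole set, on average the four forming and breaking bonds stand at 51% of their change in bond order.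

Next the energies, and a convention comes with them: unless something else is named, an energy here is an electronic energy at B3LYP-D3/TZVP in the gas phase, and a barrier is counted from the reactant as the data set optimised it on its own. The RGD1 data set reports no path followed from this saddle point at a DFT level; it assigned the saddle point to this reaction with a trained classifier; the energies, at B3LYP-D3/TZVP, are the set's own, and the bond orders and charges are ours, at B3LYP-D3(BJ)/def2-SVP on the set's geometries. For the forward direction the calculation gives a barrier in electronic energy at B3LYP-D3/TZVP in the gas phase (above the reactant as the data set optimised it on its own) that comes to 86.7 kcal/mol. Between the two sides it gives a reaction energy of 25.5 kcal/mol in electronic energy at B3LYP-D3/TZVP in the gas phase (between the molecules of the two sides, each as the data set optimised it on its own). For the way back it gives a reverse barrier in electronic energy at B3LYP-D3/TZVP in the gas phase (above the product as the data set optimised it on its own) that comes to 61.1 kcal/mol.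

That leaves the verdicts, item by item. On the barrier: the blind forecast of 75.0 kcal/mol for the barrier in electronic energy at B3LYP-D3/TZVP in the gas phase (above the reactant as the data set optimised it on its own) came out 11.7 kcal/mol too low. On the look of the saddle point: the blind forecast that the transition state would be late does not hold: this is a central transition state. On the bond from oxygen to hydrogen: the blind forecast of 1.20 Å for O7-H6 at the transition state came out 0.05 Å too long, which counts as a hit. On the bond from nitrogen to hydrogen: the forecast of 1.35 Å for N3-H3 came out 0.15 Å too long, which counts as a hit.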